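The groups on and next to the reacting atoms can be read off the drawn reaction, `C=[CH:9]C.[H]/N=[CH:1]\[NH:5]N>>C=[C:9](C)[NH:5]N.N=[CH2:1]`. A carbon-hydrogen bond forms, a carbon-nitrogen bond forms, a carbon-hydrogen bond breaks and a carbon-nitrogen bond breaks: this step and the other members of its class, steps that start from two molecules, taken from a public data set and computed anew, share this pattern of bonds. The class takes in which changing bonds share an atom and leaves out all else in a structure; in size the members go up to 9 non-hydrogen atoms. In propene, `C=[CH:9]C`, the reacting atom C9 is the central alkene carbon: it carries a methyl group, the doubly bonded methylene end and the hydrogen H9. The second molecule, `[H]/N=[CH:1]\[NH:5]N`, is an open chain of four non-hydrogen atoms. Its carbon C1 carries one hydrogen of its own, a double bond to an imine nitrogen that bears one hydrogen, and a single bond to N5. N5 carries one hydrogen and a terminal amino group. Each of the two reacting carbon atoms thus has a doubly bonded neighbour outside the set of named atoms. Two exchanges link the molecules. H9 passes from C9 to C1: C9-H9 breaks and H9-C1 forms. N5 passes from C1 to C9: N5-C1 breaks and C9-N5 forms. At the saddle point the reacting atoms C9, H9, C1 and N5 form a ring of four atoms. In the product `C=[C:9](C)[NH:5]N`, C9 now bears N5 in place of H9; in methanimine, `[CH2:1]=N`, C1 now bears the former H9 in place of N5. Barriers from the separated molecules, in electronic energy, in the gas phase, on geometries optimised at B3LYP-D3(BJ)/def2-SVP. The barrier of this step: 83.8 kcal/mol at B3LYP-D3(BJ)/def2-SVP; 89.0 kcal/mol at ωB97M-V/def2-TZVP; the move, +5.2 kcal/mol. Of its class 60 steps are computed alike: for them that move has a median of +6.6 kcal/mol, and eight of ten lie between +4.9 kcal/mol and +11.8 kcal/mol: this step lies inside that span. To estimate the barrier at ωB97M-V/def2-TZVP of a next step computed alike, take its barrier at B3LYP-D3(BJ)/def2-SVP, add the median of the class and keep 5.2 kcal/mol as allowance; eight of ten or more of the counted steps lay inside. Left as it stands, this step's 83.8 kcal/mol at B3LYP-D3(BJ)/def2-SVP lies 5.2 kcal/mol from its barrier at ωB97M-V/def2-TZVP; with the median added the sum reads 90.4 kcal/mol and misses by 1.4 kcal/mol: within the allowance. This step is one of the 60 steps counted.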